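Which bonds have to be made and broken in `C[S@:1](=O)[O:5][CH2:6][C:2]#[C:9]c1ncco1>>C[S@:1](=O)(=[O:5])[C:9](c1ncco1)=[C:2]=[CH2:6]`, and what barrier does the calculation give for this step?

As drawn, from left to right, this step is a [2,3] rearrangement of a propargyl sulfinate to an allenyl sulfone.

C9-S1 has to be made and C6-O5 has to be broken. In the reactant, S1 carries a methyl group, a doubly bonded oxygen and O5. O5 is singly bonded to S1 and to the methylene carbon C6; C6 is joined to C2, and C2 is triply bonded to C9. C9 carries a five-membered oxazole ring through the ring carbon that stands between the ring nitrogen and the ring oxygen. In the product, S1 is bonded to C9 and to two doubly bonded oxygens, one of them O5, and C9 carries both S1 and the oxazole ring. O5-S1 rises to a double bond, C2-C6 rises to a double bond and C9-C2 drops to a double bond, which leaves C9, C2 and C6 as an allene ending in a methylene group at C6. At the saddle point the reacting atoms form a ring of five atoms.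

As its zero a barrier has the reactant at its lowest located minimum; a solvent model enters by single points alone, on the geometries optimised in the gas phase; the barriers told here are electronic energies, all at B3LYP-D3(BJ)/def2-SVP. For this step the calculation gives a barrier of 30.1 kcal/mol in the gas phase and of 28.4 kcal/mol in a conductor-like polarizable continuum model of acetonitrile; the shift with the change of medium is -1.7 kcal/mol. Across the 79 steps counted in this class, the shift of the barrier has -1.9 kcal/mol as its median and -3.1 kcal/mol to -1.3 kcal/mol as the span of eight in ten; this step belongs to those counted and lies within that span. If a further step of this class is in question, its barrier in the gas phase less 1.9 kcal/mol stands for the one in the conductor-like model of acetonitrile; the margin on that is 1.2 kcal/mol (so far does the span reach from its median); the margin speaks of the shift alone and leaves open whether the continuum model is right; the margin of this class is larger than half of its median shift (1.2 kcal/mol against 1.9 kcal/mol): in eight of ten counted steps the barrier shifts the same way, by -3.1 kcal/mol at one end and -1.3 kcal/mol at the other. For the step at hand, 30.1 kcal/mol less 1.9 kcal/mol gives 28.2 kcal/mol; the calculation in the conductor-like model of acetonitrile gives 28.4 kcal/mol; the two lie 0.2 kcal/mol apart, inside the margin; had nothing been taken off, 1.7 kcal/mol would lie between the two.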